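In `CO/[CH:6]=[CH:8]/[CH:2]=[CH:1]/COC/[CH:5]=[CH:9]/C>>CO[C@H:6]1[C@H:9](C)[C@H:5]2COC[C@H:1]2[CH:2]=[CH:8]1` I have to make C1-C5 and C6-C9. Those are the two bonds that form, and no bond breaks in the drawing. The rest is a shift of the double bonds. C1-C2 drops to a single bond, C8-C6 drops to a single bond, and C5-C9 drops to a single bond. C2-C8 rises to a double bond.

Now the atoms around them. C6 carries the methoxy group and C9 carries the methyl group. C1 and C5 are tied by a chain of two methylene groups around one oxygen. So the product has a six-membered ring of C1, C2, C8, C6, C9 and C5, and a five-membered ring through that oxygen. The step drawn here, read from left to right, is an intramolecular Diels-Alder reaction.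

I take the saddle point and the minima on both sides as optimised at B3LYP-D3(BJ)/def2-SVP. The saddle point is cis. Every other level is a single point on those geometries.

Three questions, then. How high is the barrier? What is the reaction energy? How far do both numbers differ from level to level?

I fix the convention now: unless something else is named, an energy here is an electronic energy at B3LYP-D3(BJ)/def2-SVP in the gas phase and a barrier is counted from the reactant at its lowest located minimum. On these structures the step has a barrier of 23.6 kcal/mol above the reactant at its lowest located minimum, in electronic energy at B3LYP-D3(BJ)/def2-SVP in the gas phase. It also has a -28.5 kcal/mol reaction energy between the reactant and the product, each at its lowest located minimum, in electronic energy at B3LYP-D3(BJ)/def2-SVP in the gas phase.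

I keep the structures and go through the other levels one name at a time. To begin, I get a barrier of 30.9 kcal/mol above the reactant at its lowest located minimum, in electronic energy at B3LYP/6-31G(d)//B3LYP-D3(BJ)/def2-SVP in the gas phase. Beside it stands a -23.0 kcal/mol reaction energy between the reactant and the product, each at its lowest located minimum, in electronic energy at B3LYP/6-31G(d)//B3LYP-D3(BJ)/def2-SVP in the gas phase. As a shift, going from B3LYP-D3(BJ)/def2-SVP to B3LYP/6-31G(d)//B3LYP-D3(BJ)/def2-SVP, in electronic energy in the gas phase, raises the barrier, counted from the reactant at its lowest located minimum, by 7.3 kcal/mol.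

Then I write down a barrier of 21.3 kcal/mol above the reactant at its lowest located minimum, in electronic energy at PBE0-D3(BJ)/def2-SVP//B3LYP-D3(BJ)/def2-SVP in the gas phase. For the whole step I note a -38.0 kcal/mol reaction energy between the reactant and the product, each at its lowest located minimum, in electronic energy at PBE0-D3(BJ)/def2-SVP//B3LYP-D3(BJ)/def2-SVP in the gas phase. As a shift, going from B3LYP-D3(BJ)/def2-SVP to PBE0-D3(BJ)/def2-SVP//B3LYP-D3(BJ)/def2-SVP, in electronic energy in the gas phase, lowers the barrier, counted from the reactant at its lowest located minimum, by 2.3 kcal/mol.

The step next comes out with a barrier of 28.2 kcal/mol above the reactant at its lowest located minimum, in electronic energy at M06-2X/def2-TZVP//B3LYP-D3(BJ)/def2-SVP in the gas phase. Its companion is a -29.9 kcal/mol reaction energy between the reactant and the product, each at its lowest located minimum, in electronic energy at M06-2X/def2-TZVP//B3LYP-D3(BJ)/def2-SVP in the gas phase. I record the shift too: going from B3LYP-D3(BJ)/def2-SVP to M06-2X/def2-TZVP//B3LYP-D3(BJ)/def2-SVP, in electronic energy in the gas phase, raises the barrier, counted from the reactant at its lowest located minimum, by 4.6 kcal/mol.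

Last, the saddle point stands at a barrier of 29.8 kcal/mol above the reactant at its lowest located minimum, in electronic energy at ωB97X-D/def2-TZVP//B3LYP-D3(BJ)/def2-SVP in the gas phase. The step ends with a -32.2 kcal/mol reaction energy between the reactant and the product, each at its lowest located minimum, in electronic energy at ωB97X-D/def2-TZVP//B3LYP-D3(BJ)/def2-SVP in the gas phase. One shift is left: going from B3LYP-D3(BJ)/def2-SVP to ωB97X-D/def2-TZVP//B3LYP-D3(BJ)/def2-SVP, in electronic energy in the gas phase, raises the barrier, counted from the reactant at its lowest located minimum, by 6.2 kcal/mol.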